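`COC(=O)[c:2]1c(=O)o[cH:1][cH:4][cH:5]1.CO[CH:3]=[CH2:6]`

The ester group sits on C2, and C2 is also bonded to the lactone carbonyl carbon of the ring. C1 carries a hydrogen and is bonded to the ring oxygen. On the other partner the methoxy group sits on C3, and C6 is the bare methylene end.

Drawn out, the reaction is `COC(=O)[c:2]1c(=O)o[cH:1][cH:4][cH:5]1.CO[CH:3]=[CH2:6]>>COC(=O)[C@@:2]12C(=O)O[C@@H:1]([CH:4]=[CH:5]1)[C@H:3](OC)[CH2:6]2`. The step drawn here, read from left to right, is a Diels-Alder reaction of a 2-pyrone with an alkene. C2-C6 forms, and C1-C3 forms. C5-C4 rises to a double bond. C2-C5 drops to a single bond, C4-C1 drops to a single bond, and C6-C3 drops to a single bond.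

The forecaster reasoned that the pyrone must give up some delocalization. It reasoned that the two carbonyl groups and the methoxy group on C3 should pair up as pull and push. That matching and a polar transition state should keep the barrier below that of an unactivated cycloaddition. The forecaster reasoned that two pi bonds are traded for two sigma bonds. The loss of delocalization and the cost of the new bicyclic lactone should offset part of that gain. The product should still end below the separated molecules.

Now the height of the climb. The level is ωB97M-V/def2-TZVP//B3LYP-D3(BJ)/def2-SVP in the gas phase and the energies are given in electronic energy, unless something else is named; a barrier is counted from the separated molecules. The calculation finds a barrier of 23.8 kcal/mol in electronic energy above the separated molecules at ωB97M-V/def2-TZVP//B3LYP-D3(BJ)/def2-SVP in the gas phase. The blind forecast of 17.0 kcal/mol for the barrier in electronic energy above the separated molecules at ωB97M-V/def2-TZVP//B3LYP-D3(BJ)/def2-SVP in the gas phase came out 6.8 kcal/mol too low.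

Next in line stands a barrier of 25.2 kcal/mol in electronic energy with zero-point energy above the separated molecules at ωB97M-V/def2-TZVP//B3LYP-D3(BJ)/def2-SVP in the gas phase. Enthalpy comes with a barrier of 24.4 kcal/mol in enthalpy above the separated molecules at ωB97M-V/def2-TZVP//B3LYP-D3(BJ)/def2-SVP in the gas phase.

The free energy of activation is the gap in free energy between the saddle point and the state the count starts from, the quantity that enters the rate constant. The harmonic treatment gives a barrier of 39.2 kcal/mol in free energy (harmonic, 1 atm) above the separated molecules at ωB97M-V/def2-TZVP//B3LYP-D3(BJ)/def2-SVP in the gas phase. Changing the treatment of the low modes brings a barrier of 39.3 kcal/mol in free energy (low modes after Grimme, 1 atm) above the separated molecules at ωB97M-V/def2-TZVP//B3LYP-D3(BJ)/def2-SVP in the gas phase. The change of standard state then gives a barrier of 37.3 kcal/mol in free energy (harmonic, 1 M) above the separated molecules at ωB97M-V/def2-TZVP//B3LYP-D3(BJ)/def2-SVP in the gas phase for the harmonic case and a barrier of 37.4 kcal/mol in free energy (low modes after Grimme, 1 M) above the separated molecules at ωB97M-V/def2-TZVP//B3LYP-D3(BJ)/def2-SVP in the gas phase for the other.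

Up to here every barrier has stood on the separated molecules. The two partners also form a complex at the reactant end of the path, and that minimum is a starting point of its own. This second zero brings a barrier of 30.1 kcal/mol in electronic energy above the complex of the two partners at ωB97M-V/def2-TZVP//B3LYP-D3(BJ)/def2-SVP in the gas phase. The free-energy counterpart is a barrier of 35.1 kcal/mol in free energy (harmonic, 1 atm) above the complex of the two partners at ωB97M-V/def2-TZVP//B3LYP-D3(BJ)/def2-SVP in the gas phase. Counted from the complex of the two partners the barrier in electronic energy at B3LYP-D3(BJ)/def2-SVP in the gas phase is 8.1 kcal/mol higher than counted from the separated molecules. Keep basis-set superposition in mind: with a double-zeta basis, partners that sit close use each other's basis functions, so the complex and the saddle point both come out a few kcal/mol too low relative to the separated molecules.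

The path ends at the bicyclic lactone `COC(=O)[C@]12C=C[C@H](OC1=O)[C@H](OC)C2`. The two sides have a reaction energy in electronic energy between the separate, relaxed molecules of the two sides at ωB97M-V/def2-TZVP//B3LYP-D3(BJ)/def2-SVP in the gas phase that comes to -27.2 kcal/mol. The blind forecast of -20.0 kcal/mol for the reaction energy in electronic energy between the separate, relaxed molecules of the two sides at ωB97M-V/def2-TZVP//B3LYP-D3(BJ)/def2-SVP in the gas phase came out 7.2 kcal/mol too high. The ends of the path have a reaction energy in electronic energy between the minima at the two ends of the path at B3LYP-D3(BJ)/def2-SVP in the gas phase that comes to -11.8 kcal/mol. The same ends also have a reaction energy in electronic energy between the minima at the two ends of the path at ωB97M-V/def2-TZVP//B3LYP-D3(BJ)/def2-SVP in the gas phase that comes to -19.2 kcal/mol.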